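Start with what sits around the reacting atoms. As to names, partner A is `[CH2:4]=[N+:5]([O-:2])c1ccccc1`, which bears O2, C4 and N5, and partner B is `[CH2:1]=[CH:8]CC#N`, which bears C1 and C8. In partner A, C4 is a plain methylene end, doubly bonded to N5; N5 carries the phenyl ring and the formal positive charge, and O2 carries the formal negative charge. In partner B, C1 is the open methylene terminus of the alkene, while C8 carries the methylene group that links to the cyano group. Two bonds have to be made. C4-C1 forms between the two methylene ends, and O2-C8 forms at the substituted alkene carbon. C4-N5 drops to a single bond, and C1-C8 drops to a single bond as well. The product `N#CC[C@H]1CCN(c2ccccc2)O1` is a saturated ring of five atoms with the cyanomethyl arm on the carbon next to oxygen.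

From the structures alone, the forecaster reasoned that both bonds would close in one step but unevenly. It reasoned that the carbon end of partner A should reach the open terminus C1 readily, so that C4-C1 would be shorter and further along than O2-C8 at the saddle point. The forecaster judged that the cyano group, insulated by one saturated carbon, should polarise the alkene only weakly. The barrier was expected to be that of an ordinary, unactivated alkene.

What does the endo saddle point, with its ring of five reacting atoms, look like? The optimised structure has lengths of 2.14 Å for C4-C1 and 2.19 Å for O2-C8 at the transition state. For the carbon-carbon distance, the forecast of 2.20 Å for C4-C1 was 0.06 Å too long, which counts as a hit. On the oxygen side, the forecast of 2.35 Å for O2-C8 was 0.16 Å too long.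

How far has each bond come? A word on definitions: the charges are IAO charges and the bond orders are of Wiberg's kind, in the IAO basis, at B3LYP-D3(BJ)/def2-SVP. On that scale C4-C1 stands at 42% of its change in bond order at the transition state, and O2-C8 stands at 33% of its change in bond order. The blind forecast that C4-C1 would be further along than O2-C8 at the transition state has the numbers leaning in its favour: they put C4-C1 ahead, though not by enough on every measure for a firm call. As for where the saddle point lies between the two ends, the transition state is early.

Now the height of the climb. The convention throughout: barriers are counted from the complex of the two partners; unless something else is named they are given in free energy (low modes after Grimme, 1 atm), in the gas phase, at ωB97M-V/def2-TZVP//B3LYP-D3(BJ)/def2-SVP. The calculation gives a barrier of 19.9 kcal/mol in free energy (low modes after Grimme, 1 atm) above the complex of the two partners at ωB97M-V/def2-TZVP//B3LYP-D3(BJ)/def2-SVP in the gas phase. The blind forecast of 22.0 kcal/mol for the barrier in free energy (low modes after Grimme, 1 atm) above the complex of the two partners at ωB97M-V/def2-TZVP//B3LYP-D3(BJ)/def2-SVP in the gas phase was 2.1 kcal/mol too high. The step ends with a reaction energy of -25.1 kcal/mol in free energy (low modes after Grimme, 1 atm) between the minima at the two ends of the path at ωB97M-V/def2-TZVP//B3LYP-D3(BJ)/def2-SVP in the gas phase.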